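The reactant `C1[C@@H]2[C@H]1[CH2:9][O:2]/[C:1]2=[N:7]\[H]` is a bicyclic molecule in which a five-membered ring shares one edge with a cyclopropane. The five-membered ring holds the oxygen O2, flanked on one side by the methylene carbon C9 and on the other by C1. C1 carries an exocyclic double bond to the nitrogen N7, and N7 bears the hydrogen H7. One of the two hydrogens on C9 is H9. Both C9 and C1 are attached to carbons of the cyclopropane, which appears unchanged in the product `[N:7]#[C:1][C@@H]1C[C@@H]1[CH:9]=[O:2]`. The second product is `[H][H]`. The drawn structures fix what must happen. C1-O2 breaks and opens the five-membered ring. C9-H9 breaks, N7-H7 breaks, and H7-H9 forms. O2-C9 rises to a double bond, giving the aldehyde group, and C1-N7 rises to a triple bond as the nitrogen end becomes the cyano group. The reacting atoms H9, C9, O2, C1, N7 and H7 form a ring of six atoms at the transition state.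

From the structures alone, the forecaster reasoned that H9 would leave with hydridic character and that H7 would be protic. It reasoned that this complementarity and the bonds gained in the products should make the extrusion cheaper than a homolytic one. The forecaster thought that expelling dihydrogen through such a cyclic array would remain intrinsically costly, and its estimate of the barrier was expected to reflect both considerations. On the sequence, the forecaster expected N7-H7 to stretch as H7 moved toward H9, with C1-O2 expected to give way only once the dihydrogen was close to complete. The forecaster concluded that the transition state would come late and that the path would run in two stages.

Following the path requires two conventions. For energies, unless something else is named, an energy here is an electronic energy at B3LYP-D3(BJ)/def2-SVP in the gas phase, and a barrier is counted from the minimum at the reactant end of the path. For the bonds, by bond order is meant the Wiberg bond order in the IAO basis, by charge the IAO charge.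

The place to look at the start of the stretch is the ring oxygen and its link to C1, set beside the two bonds to hydrogen: at 2% of the stretch of the path in which the bonds change the electronic energy at B3LYP-D3(BJ)/def2-SVP in the gas phase is 23.1 kcal/mol above the minimum at the reactant end of the path, with H7-H9 at 3.10 Å (bond order 0.00), C9-H9 at 1.11 Å (0.94), C1-O2 at 1.62 Å (0.81), N7-H7 at 1.03 Å (0.89). Next to inspect is the distance between the two hydrogens, and what remains between C1 and O2 at the top of the profile. The location of the top is settled by the calculation: the transition state comes at 74% of the stretch of the path in which the bonds change. In the structure there, at 74% of the stretch of the path in which the bonds change the electronic energy at B3LYP-D3(BJ)/def2-SVP in the gas phase is 90.4 kcal/mol above the minimum at the reactant end of the path, with H7-H9 at 1.37 Å (bond order 0.13), C9-H9 at 1.26 Å (0.67), C1-O2 at 2.73 Å (0.11), N7-H7 at 1.11 Å (0.69).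

The sequence of the bond changes can be taken from the midpoint of each. For the ring bond, C1-O2 is half changed at 28% of the stretch of the path in which the bonds change. For the bond from carbon to hydrogen, C9-H9 is half changed at 79% of that stretch. Among the hydrogen motions, along the path C9-H9 and H7-H9 change together, and along the path C9-H9 and N7-H7 change together. As to the sequence, the blind forecast that N7-H7 would change before C1-O2 along the path does not hold: along the path N7-H7 lags behind C1-O2. The forecast that the path would run in two stages does not hold: the path has a single stage. Concerning the position of the saddle point, the forecast that the transition state would be late does not hold: judged by how far the bond changes have come, the transition state is early.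

There remains the height of the climb. The path's own profile yields a barrier in electronic energy above the minimum at the reactant end of the path at B3LYP-D3(BJ)/def2-SVP in the gas phase that comes to 90.4 kcal/mol. A single-point energy on the same geometries gives a barrier in electronic energy above the minimum at the reactant end of the path at ωB97M-V/def2-TZVP//B3LYP-D3(BJ)/def2-SVP in the gas phase that comes to 96.0 kcal/mol. On the height, the blind forecast of 58.0 kcal/mol for the barrier in electronic energy above the minimum at the reactant end of the path at B3LYP-D3(BJ)/def2-SVP in the gas phase lies 32.4 kcal/mol under the calculated value.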